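Student: For `CO[C:7](C)=[C:2]=O.C1COC(C[CH:1]=[O:3])O1>>CO[C@@:7]1(C)[C:2](=O)[O:3][C@H:1]1CC1OCCO1`, how far along its path does the saddle point lie, and does this step go with the others of its class?

Tutor: Two bonds have to be made, C7-C1 and C2-O3. Two further bonds change their order, and neither of them breaks: C7-C2 drops to a single bond, and C1-O3 drops to a single bond. The step drawn here, read from left to right, is a [2+2] cycloaddition of a ketene with a carbonyl compound to a beta-lactone.

Take the two molecules one at a time, beginning with the ketene `CO[C:7](C)=[C:2]=O`. Its reacting part is a chain of three atoms joined by two double bonds: C7, C2 and an oxygen at the end. C2 is the central carbon of that chain. It carries a double bond to C7, a double bond to the end oxygen, and no other group. C7 is the outer carbon, and it bears a methoxy group and a methyl group.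

The aldehyde `[O:3]=[CH:1]CC1OCCO1` brings C1 and O3, the two atoms of its carbonyl group. C1 bears one hydrogen and a methylene group, and nothing else. That methylene group leads on to the acetal carbon of a dioxolane ring. This ring has five members, two of them oxygens.

Now join the atoms as the labels say. C7 links to the aldehyde carbon C1, and C2 links to the aldehyde oxygen O3, so a ring closes through C7, C2, O3 and C1. The product `CO[C@@:7]1(C)[C:2](=O)[O:3][C@H:1]1CC1OCCO1` is a beta-lactone, and its lactone ring has four members. C2 keeps its double bond to the oxygen that it had in the ketene, and it becomes the carbonyl carbon of the lactone. O3 becomes the ring oxygen. C7 now holds the methoxy group, the methyl group, C2 and C1. C1 holds its hydrogen, O3, C7 and the methylene group. Both of these carbons are drawn as stereocentres in the product. The methylene group and the dioxolane ring come through the step as they went in.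

Energies are electronic, at B3LYP-D3(BJ)/def2-SVP in the gas phase, counted from the complex of the two partners; how far a bond has come means the share made of its change in Wiberg bond order between the path's two ends. The barrier comes to 21.7 kcal/mol, the reaction energy to -35.9 kcal/mol. The saddle point has C7-C1 at 2.55 Å (bond order 0.25) and C2-O3 at 1.61 Å (bond order 0.60). At the saddle point the two forming bonds have come 41% of their way on the mean; its class, 342 steps computed alike, has a median of 34%, with eight of ten from 29% to 41%: this step lies at the upper edge of that span, within a point of its end. Up to a reaction energy of -30.7 kcal/mol, their median, these steps make up the more downhill half, with saddle points at a median of 32%; the other half at 36%: 4 points apart, the more downhill half the less far along, but step by step the tie is weak (a correlation of +0.33 between reaction energy and progress; under +0.50): in this class the two halves do not part clearly; this step is of the more downhill half. Beside two other classes computed alike, from the most downhill on, each with its median reaction energy and the median of how far the bonds have come at its saddle points: 57 steps of the kind a 1,3-dipolar cycloaddition of an azomethine imine to an alkyne: -58.7 kcal/mol, 24%; this step's own class, 342 steps: -30.7 kcal/mol, 34%; 508 steps of the kind a [1,5]-sigmatropic hydrogen shift: -3.4 kcal/mol, 49%. On a next step of this step's class allow for 7 points to either side of the class's median: eight of ten or more of its steps lie within that.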